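Seeing `N[CH:2]([OH:1])[C:9](O)(O)[NH2:6]>>N[CH:2]([NH2:6])[C:9](O)(O)[OH:1]`, the forecaster thought of an exchange. It reasoned that the hydroxyl group on C2 and the amino group on C9 would trade places across the carbon-carbon bond through a four-membered cyclic arrangement. As drawn, C2-O1 and C9-N6 break and C2-N6 and C9-O1 form. C2 also bears an amino group and C9 two hydroxyl groups.

How high should the barrier be? The forecaster reasoned that both groups would move as intact units in one event. It argued that such a double migration of heavy groups would have no good driving force from bond strength. It judged that the pair of sigma bonds would be forbidden a suprafacial course. It expected a barrier beyond anything a thermal reaction would tolerate. Lone pairs on the spectator heteroatoms should ease the climb somewhat, and the amino group on C2 should donate into C2 as O1 departs. It concluded that these effects would not lower the barrier dramatically.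

What should the transition state look like? The forecaster reasoned that the exchange would be close to thermoneutral, since one carbon-oxygen and one carbon-nitrogen bond would be traded for the same pair. It expected a nearly symmetric profile and a central transition state. Both migrating atoms should bridge the two carbons at comparable partial-bond distances. It expected C2-N6 and C2-O1 to be stretched beyond their normal single-bond lengths, with C2-N6 the longer of the two.

What does the calculation give for the climb? Unless something else is named, an energy here is an electronic energy at ωB97M-V/def2-TZVP on geometries from B3LYP-D3(BJ)/def2-SVP in the gas phase, and a barrier is counted from the minimum at the reactant end of the path. For this exchange it finds a barrier in electronic energy above the minimum at the reactant end of the path at ωB97M-V/def2-TZVP//B3LYP-D3(BJ)/def2-SVP in the gas phase that comes to 92.5 kcal/mol. The blind forecast of 60.0 kcal/mol for the barrier in electronic energy above the minimum at the reactant end of the path at ωB97M-V/def2-TZVP//B3LYP-D3(BJ)/def2-SVP in the gas phase lies 32.5 kcal/mol under the calculated value.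

What kind of saddle point stands at the top? It has a single imaginary frequency of 842i cm-1, and the path has a single stage.

What of the two bonds at C2? The optimised structures show C2-O1 measuring 1.39 Å at the reactant end of the path and C2-O1 measuring 1.88 Å at the transition state. The forecast of 1.95 Å for C2-O1 is 0.07 Å longer than the calculated value and counts as a hit. Its partner on the same carbon shows C2-N6 measuring 1.94 Å and C2-N6 measuring 1.45 Å at the product end of the path. The blind forecast of 2.10 Å for C2-N6 at the transition state is 0.16 Å longer than the calculated value.

And the two bonds at C9? Here the computed path has C9-N6 measuring 1.45 Å at the reactant end of the path and C9-N6 measuring 2.26 Å at the transition state. The other bond on this carbon has C9-O1 measuring 2.27 Å and C9-O1 measuring 1.39 Å at the product end of the path. Across the ring of reacting atoms, C9-O1 at the transition state, 2.27 Å, is longer than C2-O1, 1.88 Å. The bridging is less even than forecast, with both migrating atoms closer to C2 than to C9.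

How much bonding remains at the saddle point? Here the bond orders are of Wiberg's kind, in the IAO basis and the charges are IAO charges, at B3LYP-D3(BJ)/def2-SVP. The bonds at C2 carry a C2-N6 bond order of 0.43 at the transition state and a C2-O1 bond order of 0.41. Those at C9 carry a C9-N6 bond order of 0.23 and a C9-O1 bond order of 0.12.

What do the migrating atoms carry? The calculation assigns a charge of -0.52 e on O1 at the reactant end of the path and a charge of -0.77 e on O1 at the transition state. For the amino nitrogen it assigns a charge of -0.58 e on N6 at the reactant end of the path and a charge of -0.72 e on N6 at the transition state.

Which motions make up the imaginary mode? C2-N6 makes up 43% of the stretching of the four forming and breaking bonds in the imaginary mode, and C2-O1 makes up 43% of the stretching of the four forming and breaking bonds in the imaginary mode. C9-N6 makes up 8% of the stretching of the four forming and breaking bonds in the imaginary mode, and C9-O1 makes up 6% of the stretching of the four forming and breaking bonds in the imaginary mode.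

Where, finally, does the transition state stand between the two ends? C2-N6 has covered 41% of the way to its product bond order at the transition state, and C2-O1 has covered 60% of the way to its product bond order. C9-N6 has covered 80% of the way to its product bond order, and C9-O1 has covered 10% of the way to its product bond order. Along the path, along the path C9-N6 changes before C9-O1. On average the four forming and breaking bonds stand at 48% of their change in bond order at the transition state, and the four bonds show a synchronicity of 0.69 at the transition state. The blind forecast that the transition state would be central holds: this is a central transition state.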